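Before any number is quoted, what do the drawn structures themselves say? The reactant `CCC(=O)/[CH:8]=[CH:5]/[CH:9]=[CH:6]\[CH:7]=[CH2:4]` is an open chain of six carbons, from C8 through C5, C9, C6 and C7 to the methylene end C4, with three double bonds drawn along it. C8 carries the ketone carbonyl, whose other side holds an ethyl group; C4 carries only hydrogens. In the product `CCC(=O)[C@@H:8]1[CH2:4][CH:7]=[CH:6][CH:9]=[CH:5]1` the two chain ends are joined, so a six-membered ring has closed.

Which bonds have to change for that? C4-C8 forms. C4-C7, C6-C9 and C5-C8 each drop to a single bond. C7-C6 and C9-C5 each rise to a double bond. At the saddle point, the ketone carbonyl is s-cis to the reacting C5-C8 double bond.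

How high is the climb, and which of several possible numbers is meant by that word? A convention is needed at this point: what follows is electronic energy at ωB97M-V/def2-TZVP on geometries from B3LYP-D3(BJ)/def2-SVP in the gas phase wherever nothing else is named, with each barrier counted from the reactant at its lowest located minimum. Under that convention the optimised saddle point stands at a barrier of 30.2 kcal/mol in electronic energy above the reactant at its lowest located minimum at ωB97M-V/def2-TZVP//B3LYP-D3(BJ)/def2-SVP in the gas phase.

What happens when the kind of energy is changed? Zero-point energy is the vibrational energy that a molecule keeps even in its lowest vibrational state. With it included, the calculation gives a barrier of 29.9 kcal/mol in electronic energy with zero-point energy above the reactant at its lowest located minimum at ωB97M-V/def2-TZVP//B3LYP-D3(BJ)/def2-SVP in the gas phase. The next kind to ask about is enthalpy, and here one finds a barrier of 29.2 kcal/mol in enthalpy above the reactant at its lowest located minimum at ωB97M-V/def2-TZVP//B3LYP-D3(BJ)/def2-SVP in the gas phase. Then comes free energy, with a barrier of 30.7 kcal/mol in free energy (harmonic, 1 atm) above the reactant at its lowest located minimum at ωB97M-V/def2-TZVP//B3LYP-D3(BJ)/def2-SVP in the gas phase. Does the treatment of the low modes matter? That variant comes out as a barrier of 30.7 kcal/mol in free energy (low modes after Grimme, 1 atm) above the reactant at its lowest located minimum at ωB97M-V/def2-TZVP//B3LYP-D3(BJ)/def2-SVP in the gas phase. And the standard state? Changing it leaves a barrier of 30.7 kcal/mol in free energy (harmonic, 1 M) above the reactant at its lowest located minimum at ωB97M-V/def2-TZVP//B3LYP-D3(BJ)/def2-SVP in the gas phase. At the geometry's own level, going from electronic energy to free energy (harmonic, 1 M) at B3LYP-D3(BJ)/def2-SVP in the gas phase moves the barrier, counted from the reactant at its lowest located minimum, by 0.5 kcal/mol, which counts as about the same.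

What do other levels make of the same geometries? Side by side, the barrier in electronic energy above the reactant at its lowest located minimum in the gas phase, always with the saddle point and the minima on both sides as optimised at B3LYP-D3(BJ)/def2-SVP, comes to 28.6 kcal/mol at B3LYP-D3(BJ)/def2-SVP, 27.3 kcal/mol at PBE0-D3(BJ)/def2-SVP, 27.7 kcal/mol at PBE0-D3(BJ)/def2-TZVP and 30.2 kcal/mol at ωB97M-V/def2-TZVP. Against the level of the geometry, going from B3LYP-D3(BJ)/def2-SVP to PBE0-D3(BJ)/def2-SVP//B3LYP-D3(BJ)/def2-SVP, in electronic energy in the gas phase, lowers the barrier, counted from the reactant at its lowest located minimum, by 1.4 kcal/mol. With the other basis set, going from B3LYP-D3(BJ)/def2-SVP to PBE0-D3(BJ)/def2-TZVP//B3LYP-D3(BJ)/def2-SVP, in electronic energy in the gas phase, moves the barrier, counted from the reactant at its lowest located minimum, by 1.0 kcal/mol, which counts as about the same.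

What does a surrounding medium do to the climb? For the one continuum, going from the gas phase to a conductor-like polarizable continuum model of toluene at B3LYP-D3(BJ)/def2-SVP, in electronic energy, moves the barrier, counted from the reactant at its lowest located minimum, by 0.0 kcal/mol, which counts as about the same. For the other, going from the gas phase to a conductor-like polarizable continuum model of acetonitrile at B3LYP-D3(BJ)/def2-SVP, in electronic energy, moves the barrier, counted from the reactant at its lowest located minimum, by 0.1 kcal/mol, which counts as about the same.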